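`FC(F)(F)[C:1]([CH:2]=[CH2:3])=[CH2:7].O=C/[CH:5]=[CH:8]/Cl`

Six atoms make up the ring in which the bonds change: C7, C1, C2 and C3 from one molecule, C5 and C8 from the other. The whole reaction as drawn, with its labels: `FC(F)(F)[C:1]([CH:2]=[CH2:3])=[CH2:7].O=C/[CH:5]=[CH:8]/Cl>>O=C[C@H:5]1[CH2:7][C:1](C(F)(F)F)=[CH:2][CH2:3][C@@H:8]1Cl`.

The diene is `C=CC(=C)C(F)(F)F`, labelled `FC(F)(F)[C:1]([CH:2]=[CH2:3])=[CH2:7]`. It is an open chain of four carbons running C7, C1, C2, C3, with a double bond at each end of the chain and a single bond in the middle. C7 and C3 are the two methylene ends. C2 carries one hydrogen. C1 carries no hydrogen and holds the trifluoromethyl group, so that group sits on an inner carbon of the chain, directly next to the methylene end C7.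

The alkene is `O=C/C=C/Cl`, labelled `O=C/[CH:5]=[CH:8]/Cl`, drawn as the E isomer. C5 bears the aldehyde group and C8 bears the chlorine, and each of the two also has one hydrogen.

Two new bonds join the molecules: C3-C8 forms, tying one methylene end to the chlorine-bearing carbon, and C7-C5 forms, tying the other methylene end to the aldehyde-bearing carbon. In the same step C1-C7, C3-C2 and C8-C5 each drop to a single bond, and C2-C1 rises to a double bond. The path taken here is exo, with the diene s-cis.

The product is `O=C[C@H]1CC(C(F)(F)F)=CC[C@@H]1Cl`, labelled `O=C[C@H:5]1[CH2:7][C:1](C(F)(F)F)=[CH:2][CH2:3][C@@H:8]1Cl`: a six-membered carbon ring with one double bond. The trifluoromethyl group ends up on C1, an alkene carbon of the ring, and C2 is the other alkene carbon. C7 and C3 are now ring methylenes. The aldehyde group stands on C5 and the chlorine on C8, two neighbouring ring carbons, and both are stereocentres. C7 alone separates C1 from C5.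

50 reactions that we have computed ourselves make up a card of this reaction's class: each, as drawn, a Diels-Alder reaction, each with a path that joins its two ends; all of them are computed here along the path that puts the dienophile's carbonyl, cyano or nitro group exo (away from the diene's inner carbons) and places the carbon that bears it 1,3 to the diene's substituted carbon on the new ring, and pair a 2-substituted open-chain diene with an (E)-1,2-disubstituted alkene. The level is ωB97M-V/def2-TZVP//B3LYP-D3(BJ)/def2-SVP in the gas phase, the energies are electronic, and a barrier counts from the separated molecules. The card's median barrier is 19.4 kcal/mol, and eight of ten of its barriers lie between 16.4 kcal/mol and 24.2 kcal/mol. How far such an estimate carries, the members show: left out in turn and given the median of the others, they are missed by 2.6 kcal/mol on the mean; for 54% of them the estimate lies within two kcal/mol. The card's estimate for this reaction, made without it, comes to 19.4 kcal/mol. The calculation gives a barrier of 17.5 kcal/mol. Against the card's middle eight tenths this barrier lies inside the span. The estimate missed by 1.9 kcal/mol, too high; that is smaller than the card's mean error of 2.6 kcal/mol. At the saddle point, C3-C8 measures 2.07 Å to 2.18 Å in eight of ten of the card's reactions, 2.13 Å by the card's estimate and 2.13 Å in the calculation; C7-C5 measures 2.26 Å to 2.47 Å in eight of ten of the card's reactions, 2.38 Å by the card's estimate and 2.41 Å in the calculation. The saddle point is early, judged by how far the bond changes have come.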